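What does one need to know before trusting a picture of this step? The forecaster thought at once of a hydrazinyl nitrogen walking from one end of an imine unit to the other. The drawn structures say that much to anyone. In the reactant `C[C:2](C)=[N:3][C@@H:4](C)[N:7](C)N` the nitrogen N7 is bonded to the saturated carbon C4. In the product `C[C:2](C)(/[N:3]=[CH:4]/C)[N:7](C)N` it is bonded to C2, the carbon that carries two methyl groups. C4-N7 breaks and N7-C2 forms. The double bond drawn between C2 and N3 in the reactant is drawn between N3 and C4 in the product. The reacting atoms C2, N3, C4 and N7 make up a ring of four atoms at the transition state.

How did the reasoning go on from there? The forecaster reasoned that the lone pair on the migrating nitrogen could reach toward C2 and ease the four-centre arrangement somewhat. It reasoned that two partial bonds to one nitrogen in so small a ring would still be costly, and it expected the barrier to answer to that cost. The forecaster judged the ketimine side and the aldimine side to be close in energy, so it expected nothing to push the saddle point toward either end. The transition state should therefore lie in the middle of the path, with both partial bonds stretched to like lengths. The forecaster thought that the two methyl groups on C2 would keep N7 at a distance, so the forming bond should be a little longer than the breaking one.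

What has to be known first is the geometry of the saddle point. Is it a true saddle point at all? The optimised structure has a single imaginary frequency of 261i cm-1. Which of the two bonds moves in that mode? Here of the stretching of the two forming and breaking bonds in the imaginary mode, C4-N7 makes up 59%, and of the stretching of the two forming and breaking bonds in the imaginary mode, N7-C2 makes up 41%.

Next, where does N7 stand between its two carbons? A reference is needed for each bond. For the new bond it is the product, with N7-C2 measuring 1.48 Å at the product end of the path. Against that, the saddle point shows N7-C2 measuring 1.70 Å at the transition state. On this distance, the forecast of 2.05 Å for N7-C2 was 0.35 Å too long. For the old bond the reference is the reactant, which has C4-N7 measuring 1.47 Å at the reactant end of the path. The calculation finds C4-N7 measuring 1.68 Å at the transition state. The forecast of 1.95 Å for C4-N7 was 0.27 Å too long. How do the two partial bonds stand against each other? N7-C2 at the transition state, 1.70 Å, and C4-N7, 1.68 Å, are about the same.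

Lengths say where the atoms are; how the bonding is shared out needs another quantity, and a convention for it: charges are IAO charges and bond orders are Wiberg bond orders in the IAO basis, at B3LYP-D3(BJ)/def2-SVP. The two bonds to N7 come out with an N7-C2 bond order of 0.70 at the transition state and a C4-N7 bond order of 0.70. The bonds on either side of N3 show a C2-N3 bond order of 1.13 and a C4-N3 bond order of 1.21. How far has each bond to N7 come on its own scale? In the calculation N7-C2 stands at 73% of its change in bond order, while C4-N7 stands at 29% of its change in bond order. For the pair, on average the two forming and breaking bonds stand at 51% of their change in bond order. As to the place of the saddle point on the path, the blind forecast that the transition state would be central holds: the saddle point is central. Does the change come in separate phases? Along the path the bonds change in one stage.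

Does N7 keep its charge while it is bonded to two carbons? The reactant has N7 with a charge of -0.17 e at the reactant end of the path, and the saddle point has N7 with a charge of -0.01 e at the transition state.

Only the energies are left, and a convention must stand before them: what follows is electronic energy at ωB97M-V/def2-TZVP on geometries from B3LYP-D3(BJ)/def2-SVP in the gas phase wherever nothing else is named, with each barrier counted from the minimum at the reactant end of the path. How do the two ends of the path compare? Computed for the step is a reaction energy in electronic energy between the minima at the two ends of the path at ωB97M-V/def2-TZVP//B3LYP-D3(BJ)/def2-SVP in the gas phase that comes to 0.4 kcal/mol. And how high is the climb to the four-membered ring? The step carries a barrier of 53.5 kcal/mol in electronic energy above the minimum at the reactant end of the path at ωB97M-V/def2-TZVP//B3LYP-D3(BJ)/def2-SVP in the gas phase. Set against that number, the blind forecast of 33.0 kcal/mol for the barrier in electronic energy above the minimum at the reactant end of the path at ωB97M-V/def2-TZVP//B3LYP-D3(BJ)/def2-SVP in the gas phase was 20.5 kcal/mol too low.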